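Which bonds change in the step `CC(=O)O[CH2:1][CH2:8][S@:2](C)=[O:3]>>CC(=O)O[CH:1]=[CH2:8].C[S:2][OH:3]`, and which molecules stand on each side of it?

C1 carries the acetoxy oxygen, H1 and a second hydrogen, and its neighbour C8, a methylene carbon, carries S2. As drawn, from left to right, this step is a sulfoxide syn elimination. The reactant `CC(=O)O[CH2:1][CH2:8][S@:2](C)=[O:3]` is an acetate ester whose ethyl chain ends in a methyl sulfoxide group; S2 bears a methyl group and O3, and it is a stereocentre as drawn. The product side holds two separate molecules. `[CH2:8]=[CH:1]OC(C)=O` is vinyl acetate. `C[S:2][OH:3]` is methanesulfenic acid, with S2 joined to a methyl group and to the hydroxyl oxygen O3. H1 passes from C1 to O3: the H1-C1 bond breaks and the new H1-O3 bond forms. The C8-S2 bond breaks, and C1-C8 rises to a double bond. The sulfur-oxygen bond, drawn double in the reactant, is drawn single in methanesulfenic acid.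

Each reaction energy is taken between the separate, relaxed molecules of the two sides; the comparison is of electronic energies in the gas phase; one set of geometries, optimised at B3LYP-D3(BJ)/def2-SVP, serves both levels. At M06-2X/def2-TZVP this step's reaction energy is 16.2 kcal/mol; at ωB97M-V/def2-TZVP it is 17.8 kcal/mol; that is a shift of +1.6 kcal/mol. Over 87 counted steps of this class, the shift has its median at +1.9 kcal/mol; +1.5 kcal/mol to +2.3 kcal/mol holds eight of ten; this step, one of those counted, lies inside that span. Given a further step of the class, the class's rule gives that step's reaction energy at ωB97M-V/def2-TZVP as the one at M06-2X/def2-TZVP plus 1.9 kcal/mol, with a margin of 0.4 kcal/mol, as far as that span reaches from the median; what the margin covers is the shift's spread among the counted steps, not the error of either level. Applied to this step, the rule turns 16.2 kcal/mol into 18.1 kcal/mol (plus 1.9 kcal/mol); the value computed at ωB97M-V/def2-TZVP is 17.8 kcal/mol; the two values lie 0.3 kcal/mol apart, inside the margin.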